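Start with the drawing, and with the groups on the reacting atoms: `COc1ccc([C@H:9]2[CH:7]=[CH:2][CH2:3][CH:4]=[CH:5]2)cc1>>COc1ccc(-[c:9]2[cH:7][cH:2][cH:3][cH:4][cH:5]2)cc1.[H][H]`. As drawn, from left to right, this step is a loss of dihydrogen from a cyclohexa-1,4-diene to an arene. What sits on C9? You find H9 there and a benzene ring, and that benzene ring carries a methoxy group para to its link with C9. And on C3? That carbon is a methylene, bearing H3 and one unnamed hydrogen, with no other group on it. What stands on the left, then? One molecule, the diene `COc1ccc([CH:9]2[CH:7]=[CH:2][CH2:3][CH:4]=[CH:5]2)cc1`, whose six-membered carbon ring has a benzene ring as its only substituent. What stands on the right? Two molecules: the first is `COc1ccc(-[c:9]2[cH:7][cH:2][cH:3][cH:4][cH:5]2)cc1`, where the former diene ring is a second benzene ring, joined by a single bond to the ring with the methoxy group; the second is dihydrogen, `[H][H]`. Which bonds are gone? H9-C9 and C3-H3 break. Which bond is new? H9-H3 forms, between one hydrogen from each of the two saturated ring carbons. And the carbon framework of the ring? On the left, C7-C2 and C4-C5 are drawn double, and C9-C7, C9-C5, C2-C3 and C3-C4 are drawn single; on the right, you see all six drawn alike, as the ring bonds of an arene. In this class one molecule becomes two; the geometries, the harmonic frequencies and the energies all come from one level, B3LYP-D3(BJ)/def2-SVP in the gas phase; the two reaction energies told here are taken between the separate, relaxed molecules of the two sides, as the product side's energy less the reactant side's; each species counts as an ideal gas at 1 atm, 298.15 K. A correction of -13.4 kcal/mol leads from this step's reaction energy of -5.6 kcal/mol in electronic energy to -19.0 kcal/mol in free energy. -7.7 kcal/mol is the entropy term by itself: splitting one molecule into two trades vibration for translation and rotation; zero-point energy and thermal enthalpy make up the other -5.7 kcal/mol of the correction. Taking every class together, over 8,144 computed steps in which one molecule becomes two, none larger than 24 non-hydrogen atoms, the middle one of the corrections is -15.1 kcal/mol; four in five stay between -17.1 kcal/mol and -13.3 kcal/mol; so a step of no known class is estimated by its electronic reaction energy less 15.1 kcal/mol, with 2.0 kcal/mol as the margin. That margin comes from the steps counted, most of which lose a small molecule, and does not hold for every class: many steps that split a molecule take off about 18 kcal/mol. -13.8 kcal/mol is the median correction of 117 counted steps of this one class; four in five of them lie from -15.3 kcal/mol to -13.3 kcal/mol; the step told here stands inside that range. The reaction energy in free energy of a further step of this class is estimated by its electronic reaction energy less 13.8 kcal/mol, the margin being 1.5 kcal/mol, that range's farthest reach from its median; such a margin covers the correction alone and says nothing of how accurate either reaction energy is. For this step the count of molecules alone leads to -20.7 kcal/mol, the calculation to -19.0 kcal/mol: a gap of 1.7 kcal/mol, inside the count's margin of 2.0 kcal/mol. With the class known, -5.6 kcal/mol less 13.8 kcal/mol comes to -19.4 kcal/mol, which leaves 0.4 kcal/mol to the computed -19.0 kcal/mol, inside the class's margin of 1.5 kcal/mol; here the class's rule comes nearer.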